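`C1O[CH2:4][CH2:8][CH2:5][CH:1]=[CH:3]1`

Two bonds have to break and one has to form. C4-H4 breaks, C8-C5 breaks, and C3-H4 forms. The reactant `C1O[CH2:4][CH2:8][CH2:5][CH:1]=[CH:3]1` is a seven-membered cyclic ether holding one carbon-carbon double bond, drawn between C1 and C3. C4 is the methylene carbon next to oxygen on the saturated side of the ring; C8 and C5 continue the chain from C4 to the alkene carbon C1. The product `C(O[CH:4]=[CH2:8])[CH2:3][CH:1]=[CH2:5]` is an open chain. With the ring bond C8-C5 cut, C8-C4 rises to a double bond and gives a vinyl ether end. C1-C5 rises to a double bond and gives a terminal alkene, while C3-C1 drops to a single bond. C3 now carries the hydrogen H4 that C4 gave up. At the saddle point the reacting atoms form a ring of six atoms: C4, H4, C3, C1, C5 and C8.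

What the drawn structures leave open is the energy. How high is the saddle point above the cyclic ether? What does the open chain cost against the ring? And by how much does the barrier differ when other levels are applied as single points to the same set of optimised structures?

A convention is needed for these energies: what follows is electronic energy at B3LYP-D3(BJ)/def2-SVP in the gas phase wherever nothing else is named, with each barrier counted from the minimum at the reactant end of the path. For the ring opening the optimised structures give a 64.4 kcal/mol barrier in electronic energy above the minimum at the reactant end of the path at B3LYP-D3(BJ)/def2-SVP in the gas phase. The step comes with a 16.0 kcal/mol reaction energy in electronic energy between the minima at the two ends of the path at B3LYP-D3(BJ)/def2-SVP in the gas phase.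

The single points are now taken one by one, in the order of their names. Here the computed values are a 65.4 kcal/mol barrier in electronic energy above the minimum at the reactant end of the path at B3LYP/def2-SVP//B3LYP-D3(BJ)/def2-SVP in the gas phase and a 14.2 kcal/mol reaction energy in electronic energy between the minima at the two ends of the path at B3LYP/def2-SVP//B3LYP-D3(BJ)/def2-SVP in the gas phase.

Next in the series the calculation returns a 67.7 kcal/mol barrier in electronic energy above the minimum at the reactant end of the path at M06-2X/def2-TZVP//B3LYP-D3(BJ)/def2-SVP in the gas phase. In terms of the shift, going from B3LYP-D3(BJ)/def2-SVP to M06-2X/def2-TZVP//B3LYP-D3(BJ)/def2-SVP, in electronic energy in the gas phase, raises the barrier, counted from the minimum at the reactant end of the path, by 3.3 kcal/mol. The accompanying value for the step is a 15.9 kcal/mol reaction energy in electronic energy between the minima at the two ends of the path at M06-2X/def2-TZVP//B3LYP-D3(BJ)/def2-SVP in the gas phase.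

The series closes with a 68.2 kcal/mol barrier in electronic energy above the minimum at the reactant end of the path at ωB97M-V/def2-TZVP//B3LYP-D3(BJ)/def2-SVP in the gas phase, alongside a 16.2 kcal/mol reaction energy in electronic energy between the minima at the two ends of the path at ωB97M-V/def2-TZVP//B3LYP-D3(BJ)/def2-SVP in the gas phase. For this one saddle point, going from B3LYP-D3(BJ)/def2-SVP to ωB97M-V/def2-TZVP//B3LYP-D3(BJ)/def2-SVP, in electronic energy in the gas phase, raises the barrier, counted from the minimum at the reactant end of the path, by 3.8 kcal/mol.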